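In `O=[c:7]1[o:2][c:5](-c2ccccc2Cl)[n:1][s:3]1>>O=[C:7]=[O:2].Clc1ccccc1[C:5]#[N+:1][S-:3]`, the bonds to be broken are C5-O2 and S3-C7, and no new bond forms between atoms that are apart in the reactant. As drawn, from left to right, this step is a loss of carbon dioxide from a 1,3,4-oxathiazol-2-one to a nitrile sulfide. The reactant `O=[c:7]1[o:2][c:5](-c2ccccc2Cl)[n:1][s:3]1` is built on a five-membered ring of two carbons, one oxygen, one nitrogen and one sulfur. Read around the ring, the atoms run C7, O2, C5, N1, S3, and S3 closes the ring back onto C7. C7 is the carbonyl carbon: it bears an exocyclic oxygen and stands between the ring oxygen O2 and the sulfur S3. C5 stands between O2 and N1 and carries an ortho-chlorophenyl group, a benzene ring with chlorine on the carbon next to the point of attachment. N1 and S3 carry no substituent, and each has two ring neighbours. The two bonds to be broken lie across the ring from each other, one on each side of the carbonyl carbon and ring oxygen pair, and their cleavage divides the ring into a fragment of C7 with its two oxygens and a fragment of C5, N1 and S3 with the aryl group. In `O=[C:7]=[O:2]`, C7-O2 rises to a double bond, and C7 now bears two doubly bonded oxygens. In `[S-:3][N+:1]#[C:5]c1ccccc1Cl`, C5-N1 is drawn as a triple bond, N1 bears a positive formal charge, and the terminal S3 bears a negative formal charge. Counted from the reactant at its lowest located minimum: electronic energies, gas phase, geometries from B3LYP-D3(BJ)/def2-SVP throughout. 31.2 kcal/mol at B3LYP/def2-SVP, 31.0 kcal/mol at B3LYP-D3(BJ)/def2-SVP: this step's barrier moves by -0.2 kcal/mol between the two. The 97 steps of its class computed alike show -0.2 kcal/mol in the median for that change, eight of ten between -0.4 kcal/mol and -0.1 kcal/mol: this step lies inside that span. Between B3LYP/def2-SVP and B3LYP-D3(BJ)/def2-SVP the class's median move is small, -0.2 kcal/mol: on a next step of this class computed alike it is the allowance that counts: 0.2 kcal/mol around the barrier at B3LYP/def2-SVP with the median added, as in eight of ten or more of these steps. On this step itself 31.2 kcal/mol with the median added gives 31.0 kcal/mol, 0.0 kcal/mol from the 31.0 kcal/mol at B3LYP-D3(BJ)/def2-SVP: within that allowance. With the geometries unchanged, a better level, ωB97M-V/def2-TZVP, gives this step a barrier of 38.3 kcal/mol.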